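We begin at the board with the bonds that have to change, reading them off the drawing, `CC(C)(c1cc(F)cc(F)c1)[C:5]#[CH:7].C[S:1][OH:3]>>CC(C)(c1cc(F)cc(F)c1)[C:5](=[CH2:7])[S@:1](C)=[O:3]`: C7-H3 and C5-S1 form, and O3-H3 breaks. The step drawn here, read from left to right, is a syn addition of a sulfenic acid to an alkyne over five centres, giving the vinyl sulfoxide. Partner A is `[CH:7]#[C:5]C(C)(C)c1cc(F)cc(F)c1`, which bears C5 and C7, and partner B is `C[S:1][OH:3]`, which bears S1, O3 and H3.

Let us look at what sits on the reacting atoms. C5 carries a quaternary carbon with two methyl groups and a difluorophenyl ring, and C7 is the terminal alkyne carbon with its own hydrogen. S1 carries a methyl group and O3, and H3 sits on O3. In the product, the former H3 stands on C7, S1 stands on C5, O3 stays on S1, and C7-C5 and S1-O3 are now drawn as double bonds.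

So what do the three bonds measure at the saddle point? The optimised structure has 1.46 Å for C7-H3 and 2.37 Å for C5-S1 and 1.15 Å for O3-H3 at the transition state. For comparison, the path starts from O3-H3 measuring 0.98 Å at the reactant end of the path and closes on C7-H3 measuring 1.10 Å at the product end of the path.

We need one convention before going on: by bond order is meant the Wiberg bond order in the IAO basis, by charge the IAO charge, at B3LYP-D3(BJ)/def2-SVP. Where, then, does this saddle point lie between the two ends? The three forming and breaking bonds have made 40% of their change in bond order on average at the transition state, and this is a central transition state.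

Does the moving hydrogen leave O3 and reach C7 as one motion? At the transition state, O3-H3 and C7-H3 are about equally far along, and along the path O3-H3 and C7-H3 change together. The path runs in one stage.

Which partner gives electrons? Partner B has given up 0.17 e of charge at the transition state, and partner A has taken up 0.17 e of charge at the transition state. The frontier orbitals speak to the same question: the gap from the HOMO of partner A to the LUMO of partner B at B3LYP-D3(BJ)/def2-SVP, 6.9 eV, is larger than the gap from the HOMO of partner B to the LUMO of partner A at B3LYP-D3(BJ)/def2-SVP, 5.4 eV.

Now we can ask about energies. The level is ωB97X-D/def2-TZVP//B3LYP-D3(BJ)/def2-SVP in the gas phase, the energies are given in electronic energy and a barrier is counted from the separated molecules, unless something else is named. How high is the climb? The calculation gives a 10.6 kcal/mol barrier in electronic energy above the separated molecules at ωB97X-D/def2-TZVP//B3LYP-D3(BJ)/def2-SVP in the gas phase. What does it cost to bend each partner into shape, and what do the partners win back from each other? The 21.7 kcal/mol of electronic energy to distort partner A, the 17.6 kcal/mol of electronic energy to distort partner B and the electronic interaction energy of -35.3 kcal/mol between them add up to the barrier of 4.0 kcal/mol in electronic energy above the separated molecules at B3LYP-D3(BJ)/def2-SVP in the gas phase. And where does the step end? We arrive at a reaction energy of -31.6 kcal/mol in electronic energy between the separate, relaxed molecules of the two sides at ωB97X-D/def2-TZVP//B3LYP-D3(BJ)/def2-SVP in the gas phase.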